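How high is the barrier when this iron complex hands a hydride to this ketone? We put the step on the board and read the metal first.

`CC1(C)C=C(n2cccc2[C:6](C)=[O:4])c2cc(C#N)ccc2O1.[FeH2:1]<-1<-2(<-[C-]#[O+])<-[P](CC[NH:5]1CC[P:3]2(C(C)C)C(C)C)(C(C)C)C(C)C>>CC1(C)C=C(n2cccc2[C@@H:6](C)[O-:4])c2cc(C#N)ccc2O1.[FeH+:1]<-1<-2(<-[C-]#[O+])<-[P:3](CC[NH:5]2CC[P]1(C(C)C)C(C)C)(C(C)C)C(C)C`

What happens here is the shift of a hydride from a pincer complex of iron to a carbonyl group, as far as the ion pair. At the start Fe1 carries carbon monoxide and an amine pincer with two diisopropylphosphino arms, and we see H1a and H1b both bonded to Fe1. Both energies and geometries were taken from OrbMol v2 (a neural network potential). At the start the two molecules make up one complex. On the ketone, C6 carries O4, a methyl group and a pyrrole ring, and the pyrrole nitrogen bears a chromene ring system with a nitrile on its benzene ring. By the drawing, C6-H1b forms, and Fe1-H1b breaks.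

The forecaster had the structures, the type of step, the method and a remark on the start, and no number. The forecaster took H1a and H1b to lie opposite each other on the iron, each loosening the other, with the electron-rich phosphine arms and the amine pushing H1b further towards leaving as a hydride. Carbon monoxide withdrew some density, it reasoned, yet it mistakenly held that this ligand also helped the iron accept the cationic state, which a pi acceptor in fact disfavours. It pictured H5 on N5 reaching O4 as the carbonyl came in, polarising C6 and later holding the developing alkoxide beside the cation, which made an ion pair viable in the gas phase with no real separation of the charges. The forecaster judged the ketone a weaker acceptor than a simple one, with the pyrrole ring donating into the carbonyl, the chromene group crowding C6 and twisting the acyl group, and the remote nitrile giving only a faint pull, and it reasoned that these costs were to lift the barrier somewhat above that of an unhindered ketone. It weighed a strong iron-hydride bond and the carbonyl pi bond against a carbon-hydrogen bond and charge separation, offset by the hydrogen bond and the cation it took to be stabilised, and settled on a low barrier and a gently uphill step. With so little energy change, it placed the saddle point roughly central and a touch late.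

We turn to the calculation and start with the electrons. All three points were computed with paired spins, as a singlet. C6-H1b is 1.57 Å at the saddle point, and for C6-H1b in the transition state the guess came to 1.62 Å, 0.05 Å too long. Fe1-H1b is 1.70 Å in the transition state, and the forecast of 1.70 Å for Fe1-H1b at the saddle met the computed value. O4···H5 is 1.76 Å in the transition state, and N5-H5 stands at 1.04 Å in the transition structure. O4-C6 is 1.27 Å at the saddle point. At the saddle point Fe1-H1a is 1.51 Å, and at the saddle point Fe1-N5 is 2.05 Å. Fe1-P3 is 2.22 Å at the saddle. At the end H1b still bridges to Fe1, a contact that is not drawn. H5 stays on N5, and at the end it holds O4 in an ion pair, and its own move was not followed. No bond lengths are given for the start and the end, as too few were checked. Now we write the energies down the side of the board.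

OrbMol v2 approximates ωB97M-V/def2-TZVPD, and a small network taught at this level on similar steps corrected the electronic energies. The electronic energies hold no zero-point energy, and a hydrogen moves in this step. Numbers mean gas-phase electronic energy, measured from the first minimum. The profile climbs to a saddle point 13.2 kcal/mol above the start. The start is one located arrangement of the partners, in one conformer, which need not be the lowest. On the barrier the forecaster gave 10.0 kcal/mol, which is 3.2 kcal/mol too low. The second minimum sits 10.0 kcal/mol above the first, and that leaves a return barrier of 3.2 kcal/mol. For the end minus the start the guess stood at 4.0 kcal/mol, 6.0 kcal/mol too low.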